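`N#Cc1ccc([C@@H:4]2[CH2:8][C@H:2]3[CH:10]=[CH:7][C@@H:11]2[CH:6]=[CH:5]3)cc1`

Look at the bonds C2-C8 and C11-C4 in this reaction: `N#Cc1ccc([C@@H:4]2[CH2:8][C@H:2]3[CH:10]=[CH:7][C@@H:11]2[CH:6]=[CH:5]3)cc1>>N#Cc1ccc([CH:4]=[CH2:8])cc1.[cH:2]1[cH:10][cH:7][cH:11][cH:6][cH:5]1`. The step drawn here, read from left to right, is a retro-Diels-Alder loss of an alkene from a bicyclooctadiene to an arene. Which bonds have to be broken, and which made? You break C2-C8 and C11-C4, and you join no pair of atoms that was unbonded on the left. What is the molecule on the left? It is a bicyclic carbon skeleton with two bridgeheads, C2 and C11, each carrying one hydrogen. Three bridges link them: C10 and C7 joined by a double bond, C5 and C6 joined by a double bond, and the saturated pair C8 and C4. Where does the substituent stand? It stands on C4, which carries a para-cyanophenyl group and one hydrogen, and its neighbour C8 is a methylene carbon. Breaking the two bonds cuts the saturated bridge out at both ends. What becomes of that bridge? C4-C8, single on the left, rises to a double bond, and you have the molecule `C=Cc1ccc(C#N)cc1`, a styrene with a cyano group para to the vinyl group. And the other product? The atoms C2, C10, C7, C11, C6 and C5 already form a six-membered ring on the left, and on the right that ring is benzene, `[cH:2]1[cH:10][cH:7][cH:11][cH:6][cH:5]1`. C2-C10, C2-C5, C7-C11 and C11-C6, single on the left, gain double-bond character. C10-C7 and C6-C5 are the two ring double bonds on the left, and on the right they are two of the six ring bonds of benzene. The two levels differ in how the energy is computed, not in the structures: the geometries are those of B3LYP-D3(BJ)/def2-SVP; all energies are electronic energies in the gas phase; by reaction energy is meant the difference between the separate, relaxed molecules of the two sides. This step's reaction energy is -8.4 kcal/mol at B3LYP-D3(BJ)/def2-SVP and -2.6 kcal/mol at ωB97M-V/def2-TZVP: a shift of +5.8 kcal/mol. In this class, with 174 steps counted, the shift has its median at +3.6 kcal/mol; +2.5 kcal/mol to +5.3 kcal/mol holds eight of ten; this step is among those counted and lies over that span. For a further step of this class, the estimate of the reaction energy at ωB97M-V/def2-TZVP is the value at B3LYP-D3(BJ)/def2-SVP plus 3.6 kcal/mol; 1.7 kcal/mol is the margin, that span's farthest reach from its median; the margin tells how well the one level can stand in for the other in this class, not how accurate either is. For this step the rule yields -8.4 kcal/mol plus 3.6 kcal/mol, that is -4.8 kcal/mol, where ωB97M-V/def2-TZVP gives -2.6 kcal/mol, a gap of 2.2 kcal/mol, outside the margin; if the 3.6 kcal/mol is left out, the gap comes to 5.8 kcal/mol.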